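I start with what is drawn. `CO[CH:5]=[C:8]=O` carries a methoxy group on C5, and C5 is double-bonded to C8. C5 also bears one hydrogen. C8 has no hydrogen and holds only C5 and its terminal oxygen. So this partner is a ketene with a methoxy group on its end carbon.

`COC(=O)OC[CH:4]=[O:9]` is an aldehyde. Its carbon, C4, is double-bonded to O9 and bears a hydrogen and a methylene group. That methylene group is tied through an oxygen to a carbonate, and the carbonate ends in a methoxy group. The reacting atoms are therefore four: C4, O9, C5 and C8.

What must happen? I pair the ends. C5 meets C4, and C8 meets O9. C5-C4 forms. C8-O9 forms. C5-C8 drops to a single bond. C4-O9 drops to a single bond. The product has a four-membered lactone ring. In that product C8 is the carbonyl carbon and O9 is the ring oxygen. C4 carries the carbonate side chain and C5 carries the methoxy group, so the two substituted ring carbons are neighbours. That settles the atoms.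

Now the fork. Both paths make the same bonds, and they go by different names. One is the cis lactone path, ending in `COC(=O)OC[C@H:4]1[O:9][C:8](=O)[C@H:5]1OC`. The other is the trans lactone path, ending in `COC(=O)OC[C@H:4]1[O:9][C:8](=O)[C@@H:5]1OC`. I compare the two drawings. C4 is drawn alike in both, and the centre at C5 has the opposite sense.

What would one expect from the structures alone? The forecaster pictured the aldehyde crossing the ketene in a staggered arrangement. The forecaster reasoned that the methoxy group on C5 would point away from the incoming carbonyl. It reasoned that the side chain on C4 would also point away from the ketene. The forecaster inferred that these two groups would land on the same face of the ring. On the trans lactone path the side chain would have to sit over the methoxy side. Otherwise the methoxy group would be forced inward toward the carbonyl oxygen. A contact between the methoxy oxygen lone pairs and charge at C4 might add a little stabilization on the cis lactone path. The forecaster expected that the cis lactone path would have the lower barrier.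

For the energies, the level is ωB97M-V/def2-TZVP//B3LYP-D3(BJ)/def2-SVP in the gas phase and the energies are given in electronic energy, unless something else is named; a barrier is counted from the separated molecules. On the two barriers: the blind forecast that the cis lactone path would have the lower barrier does not hold: the barrier in electronic energy above the separated molecules at ωB97M-V/def2-TZVP//B3LYP-D3(BJ)/def2-SVP in the gas phase on the trans lactone path, 12.9 kcal/mol, and that on the cis lactone path, 13.4 kcal/mol, are about the same.

Next I walk each path to its saddle point. Charges are IAO charges and bond orders are Wiberg bond orders in the IAO basis, at B3LYP-D3(BJ)/def2-SVP. I take the cis lactone path and measure the two new bonds. The optimised structure has C5-C4 at 2.39 Å and C8-O9 at 1.90 Å at the transition state of the cis lactone path. I do the same for the trans lactone path. Its saddle point has C5-C4 at 2.31 Å and C8-O9 at 1.96 Å at the transition state of the trans lactone path.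

Now I set the two barriers against each other. The barrier in electronic energy above the separated molecules at ωB97M-V/def2-TZVP//B3LYP-D3(BJ)/def2-SVP in the gas phase of the cis lactone path and that of the trans lactone path lie 0.5 kcal/mol apart, which counts as about the same. I write down where that leaves the two paths. The trans lactone path and the cis lactone path lie too close to name a winner.

What differs between the two saddle points? I take one bond at a time. On C5-C4, C5-C4 at the transition state of the trans lactone path, 2.31 Å, is shorter than that bond at the transition state of the cis lactone path, 2.39 Å. On C8-O9, C8-O9 at the transition state of the trans lactone path, 1.96 Å, is longer than that bond at the transition state of the cis lactone path, 1.90 Å. How far has each bond come on the trans lactone path? At the transition state of the trans lactone path, C8-O9 and C5-C4 are about equally far along. And where does the saddle point sit along each path? The transition state is early in both paths.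

Charges next. I look at the two ketene carbons. On C8, the charge on C8 at the transition state of the trans lactone path, 0.41 e, is more positive than that at the transition state of the cis lactone path, 0.38 e. For C5 I find C5 with a charge of -0.09 e at the transition state of the cis lactone path and C5 with a charge of -0.11 e at the transition state of the trans lactone path. The aldehyde atoms come next: the two paths are about the same in the charge on C4 and the charge on O9, all at the transition state.

I move to the product side. There, the reaction energy in electronic energy between the separate, relaxed molecules of the two sides at ωB97M-V/def2-TZVP//B3LYP-D3(BJ)/def2-SVP in the gas phase on the trans lactone path, -43.7 kcal/mol, and that on the cis lactone path, -43.6 kcal/mol, are about the same. The same two saddle points also have a second reading: the barrier in electronic energy above the separated molecules at B3LYP-D3(BJ)/def2-SVP in the gas phase on the trans lactone path, 7.4 kcal/mol, and that on the cis lactone path, 6.7 kcal/mol, are about the same.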